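Question: what barrier and what transition state belong to the step `[S-]/[C:2]([NH3+:6])=[N:3]\c1ccccc1.[OH2:8]>>S=[C:2]([NH2:6])[NH:3]c1ccccc1.[OH2:8]`?

The forecaster reasoned at first sight that neutralising the separated charges should make this step strongly downhill. It argued that the positively charged group on N6 would give up a proton readily and that N3 would accept one willingly. It pictured one cyclic arrangement in which N6 would pass H6 to O8 while O8 would pass H8 to N3. The forecaster concluded that such an exothermic relay through a preorganised molecule should have a low barrier and an early transition state. It expected H6 to have moved only a short way from N6 toward O8. The forecaster expected the H6-N6 bond to be stretched but unbroken. It also expected the forming H6-O8 distance to stay fairly long, with H8 still largely bound to O8.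

Turning to the calculation, partner A is `[NH3+:6]/[C:2]([S-])=[N:3]/c1ccccc1`, which bears C2, N3, H6 and N6, and partner B is `[OH2:8]`, which bears H8 and O8. The step drawn here, read from left to right, is a proton transfer step of an addition of a nitrogen nucleophile to a heterocumulene (the proton moves in the zwitterion over one relay molecule). As drawn, H6-O8 and N3-H8 form, H6-N6 and O8-H8 break, N3-C2 drops to a single bond, and the bond from C2 to sulfur rises to a double bond. Partner B gives up H8 and takes up H6, and it leaves the step as the same molecule drawn again. N3 carries the phenyl ring on both sides of the arrow, and it has no hydrogen on the left and one on the right.

How many stages does this passage take? The path runs in one stage.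

How high is the climb? Unless something else is named, an energy here is an electronic energy at ωB97M-V/def2-TZVP on geometries from B3LYP-D3(BJ)/ma-def2-SVP (with p functions on hydrogen) in a conductor-like polarizable continuum model of water, and a barrier is counted from the complex of the two partners; the geometries were optimised in that medium too. For the height of the climb, with the saddle point and the minima on both sides kept as optimised at B3LYP-D3(BJ)/ma-def2-SVP (with p functions on hydrogen), the barrier in electronic energy above the complex of the two partners in a conductor-like polarizable continuum model of water comes to 9.2 kcal/mol at B3LYP-D3(BJ)/ma-def2-SVP (with p functions on hydrogen), 10.2 kcal/mol at B3LYP-D3(BJ)/def2-TZVP, 9.3 kcal/mol at PBE0-D3(BJ)/def2-TZVP, 12.4 kcal/mol at ωB97X-D/def2-TZVP and 12.8 kcal/mol at ωB97M-V/def2-TZVP. The blind forecast of 6.0 kcal/mol for the barrier in electronic energy above the complex of the two partners at ωB97M-V/def2-TZVP//B3LYP-D3(BJ)/ma-def2-SVP (with p functions on hydrogen) in a conductor-like polarizable continuum model of water lies 6.8 kcal/mol under the calculated value. The step as a whole carries a reaction energy of -18.4 kcal/mol in electronic energy between the minima at the two ends of the path at ωB97M-V/def2-TZVP//B3LYP-D3(BJ)/ma-def2-SVP (with p functions on hydrogen) in a conductor-like polarizable continuum model of water.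

What does each partner contribute to the climb? On the cost of distortion, the electronic distortion energy of partner A at B3LYP-D3(BJ)/ma-def2-SVP (with p functions on hydrogen) in a conductor-like polarizable continuum model of water, 7.0 kcal/mol, is smaller than that of partner B, 38.1 kcal/mol. Against these stands an electronic interaction energy of -43.3 kcal/mol between the two distorted partners at the transition state at B3LYP-D3(BJ)/ma-def2-SVP (with p functions on hydrogen) in a conductor-like polarizable continuum model of water. For the frontier orbitals of the two partners, the gap from the HOMO of partner B to the LUMO of partner A at B3LYP-D3(BJ)/ma-def2-SVP (with p functions on hydrogen), 7.9 eV, is larger than the gap from the HOMO of partner A to the LUMO of partner B at B3LYP-D3(BJ)/ma-def2-SVP (with p functions on hydrogen), 7.3 eV.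

The geometry of the saddle point comes next, beginning with the oxygen that receives H6. The optimised structures have H6-O8 measuring 0.97 Å at the product end of the path and H6-O8 measuring 1.45 Å at the transition state. The forecast of 1.40 Å for H6-O8 is 0.05 Å shorter than the calculated value and counts as a hit. The bond that H6 is leaving shows H6-N6 measuring 1.05 Å at the reactant end of the path and H6-N6 measuring 1.13 Å at the transition state. The forecast of 1.12 Å for H6-N6 is 0.01 Å shorter than the calculated value and counts as a hit. The other proton has its own pair of bonds. Its departure from the oxygen shows O8-H8 measuring 0.99 Å at the reactant end of the path and O8-H8 measuring 1.33 Å at the transition state. Its arrival at the nitrogen shows N3-H8 measuring 1.20 Å and N3-H8 measuring 1.03 Å at the product end of the path.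

The look of the saddle point is the last question. By bond order is meant the Wiberg bond order in the IAO basis, by charge the IAO charge, at B3LYP-D3(BJ)/ma-def2-SVP (with p functions on hydrogen). The proton H8 sits between an O8-H8 bond order of 0.35 at the transition state and an N3-H8 bond order of 0.54. The forecast that H8 would still be largely bound to O8 does not hold. The proton H6 sits between an H6-N6 bond order of 0.63 and an H6-O8 bond order of 0.26. Around C2 the structure has an N3-C2 bond order of 1.47 and an N6-C2 bond order of 0.93. The relay oxygen carries -0.75 e on O8 at the reactant end of the path and -0.85 e on O8 at the transition state.

For the proton H8, along the path N3-H8 and O8-H8 change together. For the proton H6, along the path H6-O8 and H6-N6 change together. O8-H8 stands at 58% of its change in bond order at the transition state, and N3-H8 stands at 60% of its change in bond order. H6-O8 stands at 23% of its change in bond order, and H6-N6 stands at 21% of its change in bond order. On average the four forming and breaking bonds stand at 40% of their change in bond order, with a synchronicity of 0.69 at the transition state. The blind forecast that the transition state would be early does not hold: this is a central transition state.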